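Two bonds to make and two to break in `C[S:5]c1ccccc1F.C1CC1[C:8](=[O:9])[O:6][OH:2]>>C[S@@:5](c1ccccc1F)=[O:2].C1CC1[C:8]([OH:9])=[O:6]`: S5-O2 and H2-O9 form, O2-H2 and O2-O6 break. What do those labels tell you? O2 is the outer oxygen of the peroxide unit and carries H2. O2 ends up on S5, and H2 ends up on O9, the carbonyl oxygen. In the drawing, C8-O9 drops to a single bond and O6-C8 rises to a double bond. The three-membered ring on C8 and the fluorinated benzene ring are carried through as drawn. The step drawn here, read from left to right, is an oxidation of a sulfide or thiophene at sulfur by a peracid.

So how high is the barrier, and how far does that number differ from level to level? You can read neither off the drawing. The saddle point and the minima on both sides were optimised at B3LYP-D3(BJ)/def2-SVP in gas phase, and every other level is a single point on those geometries. Unless something else is named, an energy here is an electronic energy at B3LYP-D3(BJ)/def2-SVP in the gas phase, and a barrier is counted from the separated molecules.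

Start with the geometry's own level, which gives you a barrier in electronic energy above the separated molecules at B3LYP-D3(BJ)/def2-SVP in the gas phase that comes to 4.8 kcal/mol. For the whole step it has a reaction energy of -30.3 kcal/mol in electronic energy between the separate, relaxed molecules of the two sides at B3LYP-D3(BJ)/def2-SVP in the gas phase.

What happens if you take the dispersion term away and keep the basis set? The calculation arrives at a barrier in electronic energy above the separated molecules at B3LYP/def2-SVP//B3LYP-D3(BJ)/def2-SVP in the gas phase that comes to 9.6 kcal/mol. At B3LYP-D3(BJ)/def2-SVP, in electronic energy, the D3(BJ) dispersion term lowers the barrier, counted from the separated molecules, by 4.8 kcal/mol. The whole step now stands at a reaction energy of -29.1 kcal/mol in electronic energy between the separate, relaxed molecules of the two sides at B3LYP/def2-SVP//B3LYP-D3(BJ)/def2-SVP in the gas phase.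

Next, change the basis set and put the dispersion term back. This level has a barrier in electronic energy above the separated molecules at B3LYP-D3(BJ)/6-31G(d)//B3LYP-D3(BJ)/def2-SVP in the gas phase that comes to 4.9 kcal/mol. Going from B3LYP-D3(BJ)/def2-SVP to B3LYP-D3(BJ)/6-31G(d)//B3LYP-D3(BJ)/def2-SVP, in electronic energy in the gas phase, moves the barrier, counted from the separated molecules, by 0.2 kcal/mol, which counts as about the same. For the whole step you get a reaction energy of -30.7 kcal/mol in electronic energy between the separate, relaxed molecules of the two sides at B3LYP-D3(BJ)/6-31G(d)//B3LYP-D3(BJ)/def2-SVP in the gas phase.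

And with that basis set and no dispersion term? Here you find a barrier in electronic energy above the separated molecules at B3LYP/6-31G(d)//B3LYP-D3(BJ)/def2-SVP in the gas phase that comes to 9.7 kcal/mol. Going from B3LYP-D3(BJ)/def2-SVP to B3LYP/6-31G(d)//B3LYP-D3(BJ)/def2-SVP, in electronic energy in the gas phase, raises the barrier, counted from the separated molecules, by 4.9 kcal/mol. The step as a whole comes to a reaction energy of -29.5 kcal/mol in electronic energy between the separate, relaxed molecules of the two sides at B3LYP/6-31G(d)//B3LYP-D3(BJ)/def2-SVP in the gas phase.

Two levels remain, and each differs from the geometry's own in functional and in basis set alike. Take the first of them: the calculation yields a barrier in electronic energy above the separated molecules at M06-2X/def2-TZVP//B3LYP-D3(BJ)/def2-SVP in the gas phase that comes to 19.8 kcal/mol. Going from B3LYP-D3(BJ)/def2-SVP to M06-2X/def2-TZVP//B3LYP-D3(BJ)/def2-SVP, in electronic energy in the gas phase, raises the barrier, counted from the separated molecules, by 15.0 kcal/mol. Its figure for the whole step is a reaction energy of -43.1 kcal/mol in electronic energy between the separate, relaxed molecules of the two sides at M06-2X/def2-TZVP//B3LYP-D3(BJ)/def2-SVP in the gas phase.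

Now the other one, where you meet a barrier in electronic energy above the separated molecules at ωB97X-D/def2-TZVP//B3LYP-D3(BJ)/def2-SVP in the gas phase that comes to 16.6 kcal/mol. Going from B3LYP-D3(BJ)/def2-SVP to ωB97X-D/def2-TZVP//B3LYP-D3(BJ)/def2-SVP, in electronic energy in the gas phase, raises the barrier, counted from the separated molecules, by 11.9 kcal/mol. The whole step closes this list with a reaction energy of -44.2 kcal/mol in electronic energy between the separate, relaxed molecules of the two sides at ωB97X-D/def2-TZVP//B3LYP-D3(BJ)/def2-SVP in the gas phase.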